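`C[Se@@:3]([CH2:1][CH:9]=[CH2:8])=[O:7]`

Start at selenium. Se3 in the reactant `C[Se@@:3]([CH2:1][CH:9]=[CH2:8])=[O:7]` carries a methyl group, O7 on a drawn double bond, and an allyl chain through its methylene carbon C1; C1 is bonded to the methine carbon C9, which is double-bonded to the terminal methylene C8. The product `C[Se:3][O:7][CH2:8][CH:9]=[CH2:1]` is an open chain: a methyl group on Se3, O7 on Se3 by a single bond, and an allyl chain on O7 through C8.

As drawn, from left to right, this step is a [2,3]-sigmatropic rearrangement of an allylic sulfoxide or selenoxide (the Mislow-Evans type).

On the product side, C8-O7 is the new bond, and it joins oxygen to the alkene carbon two bonds away from C1. C1-Se3 breaks, so C1 ends up bonded to carbon alone, as a terminal methylene. C9-C1 rises to a double bond. C8-C9 drops to a single bond. Se3-O7 drops to a single bond as well. Selenium is drawn with a defined configuration in the reactant; the product has no stereocentre.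

The geometries come from B3LYP-D3(BJ)/def2-SVP and stay the same at both levels; a reaction energy is the difference between the reactant and the product, each at its lowest located minimum; all energies are electronic energies in the gas phase. From B3LYP-D3(BJ)/def2-SVP to ωB97M-V/def2-TZVP this step's reaction energy goes from -17.9 kcal/mol to -13.8 kcal/mol; that is a shift of +4.1 kcal/mol. Over 139 counted steps of this class, the median shift is +8.8 kcal/mol and eight of ten fall between +2.1 kcal/mol and +10.7 kcal/mol; among those counted, this step lies inside that span. For a further step of this class, its reaction energy at B3LYP-D3(BJ)/def2-SVP plus 8.8 kcal/mol stands for the one at ωB97M-V/def2-TZVP, give or take 6.7 kcal/mol, that span's farthest reach from its median; that margin is on the change of level alone. Applied to this step, the rule turns -17.9 kcal/mol into -9.1 kcal/mol (plus 8.8 kcal/mol), where ωB97M-V/def2-TZVP gives -13.8 kcal/mol; the difference, 4.7 kcal/mol, is inside the margin.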